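How high is the barrier of the step `[c:8]1(c(Br)cc([N+]([O-])=O)cc1[C@H]1SC[C@@H](C(C)(C)C)CS1)[O-:7].C(=C)[CH2:3][Br:1]>>c1(cc([c:8](c(c1)[C@H]1SC[C@H](CS1)C(C)(C)C)[O:7][CH2:3]C=C)Br)[N+]([O-])=O.[Br-:1]`?

In the reactant, O7 carries the negative charge and is bonded to the ring carbon C8. One ring neighbour of C8 bears a bromine atom, the other bears a six-membered ring with two sulfur atoms, and the nitro group stands para to C8. C3 carries Br1 and is bonded to one carbon of the carbon-carbon double bond. Between the two sides of the equation, O7-C3 forms and C3-Br1 breaks. What happens here is a substitution of halide by an aryloxide.

One saddle point lies behind this step, and its barrier can be quoted as several numbers. In which kind of energy is it given, and from which zero is it counted?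

For the answer, the measure is gas-phase electronic energy, from the separated molecules, except where stated. Behind energies and coordinates stands a neural network potential, OrbMol v2. The step has a barrier of 8.8 kcal/mol, in electronic energy, above the separate molecules. The path started from one starting conformer.

The next kind of energy to consider is free energy. The treatment of low modes after Grimme gives each vibration an entropy between that of a harmonic oscillator and that of a free rotor, closer to the rotor the softer the vibration, and keeps zero-point energy and enthalpy harmonic. The barrier measured from the separate molecules climbs by 13.5 kcal/mol as free energy (1 atm, 298 K, low modes after Grimme) replaces electronic energy. This places the step at a barrier of 22.3 kcal/mol, in free energy, above the isolated molecules.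

What changes when the count begins at the pair that the two molecules form, and at the molecules apart no more? The electronic barrier is 11.3 kcal/mol higher from the two partners' complex than from the separated molecules. The step now has a barrier of 20.1 kcal/mol, in electronic energy, above the complex of both partners. Beside it stands a barrier of 20.8 kcal/mol, in free energy, above the partners' complex. The potential mimics ωB97M-V in def2-TZVPD.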